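At the reactant end of the path no bond has started to change, and the molecule is still one bicyclic ketone, `COC(=O)OC1=C(C)[C@H]2CC[C@@H]1C2=O`. With labels on the reacting atoms, the step as drawn is `COC(=O)O[C:2]1=[C:9](C)[C@H:5]2CC[C@@H:4]1[C:3]2=[O:1]>>COC(=O)O[C:2]1=[CH:4]CC[CH:5]=[C:9]1C.[C-:3]#[O+:1]`. The step drawn here, read from left to right, is a cheletropic loss of carbon monoxide from a cyclic ketone to a diene.

The reactant has seven carbons in its bicyclic frame. C4 and C5 are the two bridgeheads, and three bridges run between them. One bridge is the carbonyl carbon C3 alone, double-bonded to O1. A second is the alkene pair C2 and C9, and the third is a pair of methylene groups. Leaving C3 aside, the remaining frame is a six-membered ring of C2, C9, C5, the two methylene carbons and C4.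

C2 bears the oxygen of a methyl carbonate group, and C9 bears a methyl group. C2 is bonded to C4, and C9 is bonded to C5. C4 therefore stands next to the carbon with the carbonate, and C5 next to the carbon with the methyl group. Each of C4 and C5 bears one hydrogen and one methylene group of the third bridge. As drawn, the frame has no symmetry that relates C4 to C5.

Two bonds break in this step: C5-C3 breaks and C4-C3 breaks. C3 leaves with O1 as carbon monoxide, and no pair of atoms that is unbonded in the reactant is bonded in the products. C3-O1, drawn double in the ketone, rises to the triple bond drawn in carbon monoxide, which carries a negative formal charge on C3 and a positive one on O1. In the six-membered ring, C5-C9 rises to a double bond, C2-C4 rises to a double bond, and C9-C2 drops to a single bond. The ring keeps all six of its atoms. The carbonate group stays on C2, the methyl group stays on C9, and C4 and C5 each keep their hydrogen, now as alkene carbons with the two methylene groups between them.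

How far a bond has come means the share that it has made of its change in Wiberg bond order between the path's two ends; energies are electronic, at B3LYP-D3(BJ)/def2-SVP, in the gas phase, counted from the minimum at the reactant end of the path. This step's barrier is 35.6 kcal/mol and its reaction energy +7.7 kcal/mol. At the saddle point C5-C3 measures 2.08 Å (bond order 0.41) and C4-C3 measures 2.11 Å (bond order 0.40). The 333 steps of its class, computed alike, have a median of 58% for how far the two breaking bonds have come at the saddle point, and eight of ten lie between 56% and 60%; here it is 56% on the mean: this step lies at the lower edge of that span. These steps split at their median reaction energy, +28.4 kcal/mol: the less uphill half has its saddle points at a median of 57%, the other half at 58%: in this class the two halves do not part clearly; this step is of the less uphill half. Three classes computed alike, in the order of their median reaction energies, each with that median and with the median of how far the bonds have come at its saddle points: 274 steps of the kind a retro-Diels-Alder loss of dinitrogen from a 3,6-dihydropyridazine to a diene: -31.5 kcal/mol, 38%; 32 steps of the kind a cycloreversion of a primary ozonide to a carbonyl oxide and a carbonyl compound: -10.1 kcal/mol, 54%; this step's own class, 333 steps: +28.4 kcal/mol, 58%.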